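I am looking at `C[C:9](C)([OH:6])[C:4]1(C)C[O:5]1>>C[C:9]1(C)[O:5]C[C:4]1(C)[OH:6]`: which bonds change here, and what does the barrier of this step come to at two levels of theory?

The bonds to be made are C4-O6 and C9-O5, and the bonds to be broken are C4-O5 and C9-O6. What changes in this step is this: two carbon-oxygen bonds form and two carbon-oxygen bonds break; the class of this step holds steps that start from one molecule, taken from two public data sets and computed anew, that share one pattern of such changes with it. Membership goes by the changing bonds and by which of them share an atom, not by what else the molecule bears; the largest member has 9 non-hydrogen atoms.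

Let us read the reactant, `C[C:9](C)([OH:6])[C:4]1(C)C[O:5]1`, slowly. It is an epoxide: its three-membered ring holds C4, O5 and one methylene carbon, which is joined to both of them. C4 carries a methyl group and, outside the ring, C9. C9 carries two methyl groups and the hydroxyl oxygen O6. Neither C4 nor C9 bears a hydrogen, and the two carbons are neighbours, joined by a carbon-carbon bond. Each of them holds one oxygen as drawn.

The product, `C[C:4]1([OH:6])C[O:5][C:9]1(C)C`, is an oxetane. Its new four-membered ring holds C4, C9, O5 and the methylene carbon. C4 now bears the hydroxyl oxygen O6 and its methyl group, and C9 bears O5 and its two methyl groups. At the saddle point, C4, O5, C9 and O6 make up a ring of four atoms.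

Barriers from the minimum at the reactant end of the path, in electronic energy, in the gas phase, on geometries optimised at B3LYP-D3(BJ)/def2-SVP. The barrier of this step: 70.1 kcal/mol at B3LYP/def2-SVP; 69.6 kcal/mol at B3LYP-D3(BJ)/def2-SVP; the move, -0.5 kcal/mol. The class's own record, 127 steps computed alike: a median move of -0.3 kcal/mol, eight of ten from -0.6 kcal/mol to 0.0 kcal/mol: this step lies inside that span. In the median the class hardly moves, by -0.3 kcal/mol: what matters is the allowance; what carries over to a next step computed alike is the barrier at B3LYP/def2-SVP plus the class's median, with an allowance of 0.3 kcal/mol, as an estimate of the barrier at B3LYP-D3(BJ)/def2-SVP: it held in eight of ten or more of these steps. For this step the sum of 70.1 kcal/mol and the median is 69.8 kcal/mol; the barrier at B3LYP-D3(BJ)/def2-SVP is 69.6 kcal/mol, 0.2 kcal/mol away, within the allowance; without the median the distance is 0.5 kcal/mol. This step belongs to the 127 steps counted.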